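Question: for the step `F[C:6]([CH:3]=[CH2:4])=[CH2:2].Clc1ccccc1[CH:7]=[O:9]>>F[C:6]1=[CH:3][CH2:4][O:9][C@@H:7](c2ccccc2Cl)[CH2:2]1`, how high is the barrier, and how does that number depend on the kind of energy and on the starting point of the count?

Answer: C2-C7 and C4-O9 are the two bonds that form. The drawn structures show no bond that breaks outright. C7-O9 drops to a single bond, C2-C6 drops to a single bond and C3-C4 drops to a single bond, while C6-C3 rises to a double bond. The product ring holds C2, C6, C3, C4, O9 and C7, six atoms in all, with fluorine on C6 and the chlorophenyl group on C7. At the transition state the reacting atoms form a ring of six atoms, in the endo shape.

The step drawn here, read from left to right, is a hetero-Diels-Alder reaction of a diene with a heterodienophile.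

How high does the path climb to that saddle point? Here the level is ωB97M-V/def2-TZVP//B3LYP-D3(BJ)/def2-SVP in the gas phase, energies are told in electronic energy and a barrier is measured from the separated molecules, save where something else is named. On this footing the calculation finds a barrier that comes to 21.6 kcal/mol in electronic energy above the separated molecules at ωB97M-V/def2-TZVP//B3LYP-D3(BJ)/def2-SVP in the gas phase.

The same saddle point carries a new figure each time a further term enters. What does each term make of the number? Zero-point energy is the vibrational energy that a molecule retains even at absolute zero. With this term the step shows a barrier that comes to 23.4 kcal/mol in electronic energy with zero-point energy above the separated molecules at ωB97M-V/def2-TZVP//B3LYP-D3(BJ)/def2-SVP in the gas phase. Next comes a barrier that comes to 22.5 kcal/mol in enthalpy above the separated molecules at ωB97M-V/def2-TZVP//B3LYP-D3(BJ)/def2-SVP in the gas phase. The next term brings a barrier that comes to 37.0 kcal/mol in free energy (harmonic, 1 atm) above the separated molecules at ωB97M-V/def2-TZVP//B3LYP-D3(BJ)/def2-SVP in the gas phase. A new treatment of the low modes brings a barrier that comes to 37.8 kcal/mol in free energy (low modes after Grimme, 1 atm) above the separated molecules at ωB97M-V/def2-TZVP//B3LYP-D3(BJ)/def2-SVP in the gas phase. A change of standard state then brings a barrier that comes to 35.9 kcal/mol in free energy (low modes after Grimme, 1 M) above the separated molecules at ωB97M-V/def2-TZVP//B3LYP-D3(BJ)/def2-SVP in the gas phase.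

Where does the count begin? Every figure so far starts from the separated molecules. The two partners also form a complex, and that minimum at the reactant end of the path offers a second zero. From this zero the calculation finds a barrier that comes to 25.3 kcal/mol in electronic energy above the complex of the two partners at ωB97M-V/def2-TZVP//B3LYP-D3(BJ)/def2-SVP in the gas phase. The last treatment of the free energy, taken from the same zero, brings a barrier that comes to 28.6 kcal/mol in free energy (low modes after Grimme, 1 M) above the complex of the two partners at ωB97M-V/def2-TZVP//B3LYP-D3(BJ)/def2-SVP in the gas phase.

How far apart do the two zeros lie? Counted from the complex of the two partners the barrier in electronic energy at B3LYP-D3(BJ)/def2-SVP in the gas phase is 5.6 kcal/mol higher than counted from the separated molecules. The depth of the complex is no sharp number here: in a double-zeta basis close partners borrow each other's basis functions, and that lowers both the complex and the transition state by a few kcal/mol against the separated molecules.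

Where does the step lead? The path shows a -14.5 kcal/mol reaction energy in electronic energy between the minima at the two ends of the path at B3LYP-D3(BJ)/def2-SVP in the gas phase. The step has a -17.7 kcal/mol reaction energy in electronic energy between the minima at the two ends of the path at ωB97M-V/def2-TZVP//B3LYP-D3(BJ)/def2-SVP in the gas phase.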